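`FC(F)(F)C(F)(F)[CH:5]=[CH2:1].C1CC1[C:3](=[O:8])[O:4][OH:7]>>FC(F)(F)C(F)(F)[C@@H:5]1[CH2:1][O:7]1.C1CC1[C:3]([OH:8])=[O:4]`

`COC(=O)O[CH:5]=[CH2:1].C1CC1[C:3](=[O:8])[O:4][OH:7]>>COC(=O)O[C@@H:5]1[CH2:1][O:7]1.C1CC1[C:3]([OH:8])=[O:4]`

As drawn, from left to right, either reaction is an epoxidation of an alkene by a peracid (the Prilezhaev reaction).

Both reactions share one oxidant, cyclopropanecarboperoxoic acid, `[O:8]=[C:3]([O:4][OH:7])C1CC1`, and both alkenes end in the same way, with the methylene carbon C1 doubly bonded to C5. In the peracid, a cyclopropane ring stands on the carbonyl carbon C3, which also bears the carbonyl oxygen O8 and the peroxy oxygen O4; O4 is bonded to O7, and O7 carries H7. The alkene of the pentafluoroethyl member is `C=CC(F)(F)C(F)(F)F`, and that of the methoxycarbonyloxy member is `C=COC(=O)OC`.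

The bond changes are common to the two reactions. O7 passes from the peracid to the alkene: C1-O7 and C5-O7 form, and O7-O4 breaks. H7 passes from O7 to O8: O7-H7 breaks and H7-O8 forms. C1-C5 drops to a single bond, C3-O8 drops to a single bond, and O4-C3 rises to a double bond.

The one group that is changed stands directly on C5, an atom that takes on a new bond to O7. The pentafluoroethyl group is attached to C5 through a carbon bearing two fluorines, and that carbon is joined to a trifluoromethyl group. The methoxycarbonyloxy group is attached to C5 through an oxygen, and that oxygen is joined to a carbonyl carbon bearing a methoxy group.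

Each alkene becomes an epoxide, a three-membered ring of C1, C5 and O7, with the group retained on C5: `FC(F)(F)C(F)(F)[C@@H:5]1[CH2:1][O:7]1` in the pentafluoroethyl member and `COC(=O)O[C@@H:5]1[CH2:1][O:7]1` in the methoxycarbonyloxy member. The peracid becomes cyclopropanecarboxylic acid, `[O:4]=[C:3]([OH:8])C1CC1`, with the former H7 on O8 and O4 as the carbonyl oxygen.

The zero of both barriers is the separated molecules; one set of geometries, from B3LYP-D3(BJ)/def2-SVP, serves both levels; electronic energy and the gas phase apply to every barrier here; a gap is called only where it is larger than 1.0 kcal/mol.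

For the pentafluoroethyl member the barrier at B3LYP-D3(BJ)/def2-SVP is 17.8 kcal/mol, for the methoxycarbonyloxy member it is 14.7 kcal/mol: the methoxycarbonyloxy member has the lower barrier, by 3.1 kcal/mol.

At B3LYP-D3(BJ)/def2-TZVP, the pentafluoroethyl member has a barrier of 20.8 kcal/mol and the methoxycarbonyloxy member one of 17.9 kcal/mol, a gap of 2.9 kcal/mol with the methoxycarbonyloxy member as the lower.

With the change of level the pentafluoroethyl member's barrier moves by +3.0 kcal/mol and the methoxycarbonyloxy member's by +3.2 kcal/mol; the gap, the methoxycarbonyloxy member's barrier less the pentafluoroethyl member's, goes from -3.1 kcal/mol to -2.9 kcal/mol: a move of 0.2 kcal/mol.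

With 551 pairs of 404 reactions of this class counted, 1.8 kcal/mol is the median size of a barrier's move and 0.5 kcal/mol that of a gap's; eight of ten gaps move by 1.0 kcal/mol or less; 390 of the pairs have a gap that is called at B3LYP-D3(BJ)/def2-SVP: at B3LYP-D3(BJ)/def2-TZVP the order is kept in 355 of these, turned round in none and too close to call in 35; the count takes in this pair too.

When a further pair of the class is taken up, the estimate of the gap at B3LYP-D3(BJ)/def2-TZVP is the gap at B3LYP-D3(BJ)/def2-SVP, to within 1.0 kcal/mol in eight cases of ten; a barrier by itself moves by 1.8 kcal/mol in the median, at least twice as far as a gap (0.5 kcal/mol); how true either level is lies outside these numbers.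

With 0.2 kcal/mol, the move of this pair's gap lies within the allowance of 1.0 kcal/mol; the order of the two holds, with the methoxycarbonyloxy member the lower at B3LYP-D3(BJ)/def2-SVP as at B3LYP-D3(BJ)/def2-TZVP.

How often such an estimate holds was counted on some computed cases of the class; for further cases it may hold less often.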